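Notes on one step, written for later: `C[C:3](C)=[S+:5][O-:2].c1coc([C:1]#[CH:7])n1>>C[C:3]1(C)[S:5][O:2][C:1](c2ncco2)=[CH:7]1`.

The forecaster reasoned that O2 should be the more nucleophilic end of the three-atom unit C3, S5, O2. The step drawn here, read from left to right, is a 1,3-dipolar cycloaddition of a sulfine (a thiocarbonyl oxide) to an alkyne. Partner A is `C[C:3](C)=[S+:5][O-:2]`, which bears O2, C3 and S5, and partner B is `[CH:7]#[C:1]c1ncco1`, which bears C1 and C7.

Reading the drawing: C3 carries two methyl groups and is double-bonded to S5, and S5 carries O2. C7 is the terminal alkyne carbon, still with its hydrogen, and C1 carries the five-membered ring with its oxygen and nitrogen. C3-C7 and O2-C1 are the new bonds, and they close a ring of five atoms: C3, S5, O2, C1 and C7. C3-S5 drops to a single bond. C7-C1 goes from the triple bond drawn in partner B to the double bond drawn in the product.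

The forecaster argued that the triple bond would be a poor partner because its linear shape would have to bend. It also thought that the two methyl groups on C3 would make the carbon-sulfur pi bond costlier to disrupt. The forecaster expected the oxazolyl ring to make the alkyne electron-poor, and it reasoned that this would help O2 attack C1, mistaking C1 for the electrophilic end, which with such a ring is the far carbon, C7. The methyl groups should also get in the way of C7 on its approach to C3. The forecaster judged that these effects would balance in its estimate of the barrier.

For the geometry, the forecaster mistakenly reasoned that C1 would be the better acceptor because of its conjugation with the ring, which in fact makes C7 the better acceptor. It expected O2-C1 to be the more advanced of the two forming bonds, and it expected C3-C7 to stay longer because C3 would be hindered. The forecaster pictured both bonds still short of their final lengths, with the pi systems of the reactants only partly disturbed. It concluded that the transition state would be central on the path.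

Now to the saddle point. In the calculation it has a single imaginary frequency of 436i cm-1. C3-C7 makes up 91% of the stretching of the two forming bonds in the imaginary mode, and O2-C1 makes up 9% of the stretching of the two forming bonds in the imaginary mode.

How far apart do the reacting atoms stand there? The optimised structure has C3-C7 at 2.02 Å at the transition state, and the forecast of 2.30 Å for C3-C7 was 0.28 Å too long. The other forming bond comes with O2-C1 at 2.56 Å; the forecast of 2.10 Å for O2-C1 was 0.46 Å too short. For scale, the end of the step offers C3-C7 at 1.51 Å at the product end of the path and O2-C1 at 1.36 Å.

Lengths only go so far, and I want the bonding as well. A note for the next lines: by bond order is meant the Wiberg bond order in the IAO basis, by charge the IAO charge, at B3LYP-D3(BJ)/def2-SVP. The saddle point has a bond order of 0.45 for C3-C7 at the transition state and a bond order of 0.17 for O2-C1. The bonds inside the two partners stand at a bond order of 1.22 for C3-S5, a bond order of 2.40 for C7-C1 and a bond order of 1.20 for S5-O2.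

How far along is each forming bond? C3-C7 has covered 44% of the way to its product bond order, and O2-C1 has covered 16% of the way to its product bond order. On average the two forming bonds stand at 30% of their change in bond order. As to where the saddle point stands on the path, the blind forecast that the transition state would be central does not hold: the transition state is early. C3-C7 is further along than O2-C1 at the transition state. Along the path the bonds change in one stage.

The charges on the oxygen come next: the path starts with O2 with a charge of -0.82 e at the reactant end of the path and reaches O2 with a charge of -0.74 e at the transition state. The two partners at that point carry a net charge of 0.00 e on partner A at the transition state and a net charge of 0.00 e on partner B at the transition state. For the frontier orbitals, the gap from the HOMO of partner A to the LUMO of partner B at B3LYP-D3(BJ)/def2-SVP, 5.1 eV, and the gap from the HOMO of partner B to the LUMO of partner A at B3LYP-D3(BJ)/def2-SVP, 5.0 eV, are about the same.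

What does it cost to reach this structure? The convention first: barriers are counted from the separated molecules; unless something else is named they are given in enthalpy, in the gas phase, at ωB97M-V/def2-TZVP//B3LYP-D3(BJ)/def2-SVP. One way to split the cost is into distortion and interaction, and here the 15.5 kcal/mol of electronic energy to distort partner A, the 8.6 kcal/mol of electronic energy to distort partner B and the electronic interaction energy of -11.8 kcal/mol between them add up to the barrier of 12.3 kcal/mol in electronic energy above the separated molecules at B3LYP-D3(BJ)/def2-SVP in the gas phase. The electronic distortion energy of partner A at B3LYP-D3(BJ)/def2-SVP in the gas phase, 15.5 kcal/mol, is larger than that of partner B, 8.6 kcal/mol.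

Across the whole step there is a reaction energy of -47.1 kcal/mol in enthalpy between the separate, relaxed molecules of the two sides at ωB97M-V/def2-TZVP//B3LYP-D3(BJ)/def2-SVP in the gas phase.

Last comes the barrier itself, level by level. On the geometries optimised at B3LYP-D3(BJ)/def2-SVP, the saddle point's and those of the minima on both sides, the barrier in enthalpy above the separated molecules in the gas phase comes to 12.6 kcal/mol at B3LYP-D3(BJ)/def2-SVP, 19.3 kcal/mol at B3LYP/6-31G(d), 19.0 kcal/mol at B3LYP-D3(BJ)/def2-TZVP, 18.5 kcal/mol at ωB97X-D/def2-SVP and 23.6 kcal/mol at ωB97M-V/def2-TZVP. The blind forecast of 22.0 kcal/mol for the barrier in enthalpy above the separated molecules at ωB97M-V/def2-TZVP//B3LYP-D3(BJ)/def2-SVP in the gas phase was 1.6 kcal/mol too low, which counts as a hit.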